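A forecaster working blind could see the two structures, the bonds that change, the level and the medium; it could see no number of the calculation, neither a barrier nor a distance nor a bond order. The step as drawn is `Br[C:8]([O:2][CH2:3][C:9]#[CH:1])=[CH2:5]>>Br[C:8](=[O:2])[CH2:5][CH:1]=[C:9]=[CH2:3]`. On the left, C8 carries the bromine, is joined to O2 by a single bond and is joined to the methylene end C5 by a double bond. O2 is joined to the methylene carbon C3, C3 is joined to C9, and C9 is triple-bonded to the terminal carbon C1. On the right, C8 still carries the bromine and now bears O2 as a carbonyl oxygen, C5 is a methylene group between C8 and C1, and C1, C9 and C3 form an allene.

As drawn, from left to right, this step is a propargyl Claisen-type [3,3]-sigmatropic rearrangement to an allene.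

C5-C1 forms and O2-C3 breaks. C8-O2 rises to a double bond, C5-C8 drops to a single bond, C3-C9 rises to a double bond, and the triple bond C9-C1 becomes a double bond. The reacting atoms O2, C3, C9, C1, C5 and C8 form a ring of six atoms at the transition state.

The forecaster reasoned that a new bond reaching a linear alkyne carbon would make this step a little more demanding than its allyl counterpart. It argued that negative charge should build on the O2-C8 fragment as O2-C3 stretches. The forecaster expected the bromine on C8 to stabilise that enolate-like character. The propargyl fragment was thought to tolerate positive character through its alkyne. The forecaster assumed that the drive toward an acyl bromide carbonyl would pull the barrier down. From this balance the forecaster inferred one figure for the barrier. The forecaster pictured O2-C3 stretched beyond a normal single bond. C5-C1 was expected to be still quite long at that point. It judged that neither bond would be close to its final value, and that the transition state would be central.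

The height of the saddle point comes next, and for the energetics the level is ωB97M-V/def2-TZVP//B3LYP-D3(BJ)/def2-SVP in the gas phase and the energies are given in electronic energy, unless something else is named; a barrier is counted from the minimum at the reactant end of the path. In the calculation, on the geometries optimised at B3LYP-D3(BJ)/def2-SVP, the saddle point's and those of the minima on both sides, the barrier in electronic energy above the minimum at the reactant end of the path in the gas phase comes to 20.0 kcal/mol at B3LYP-D3(BJ)/def2-SVP, 18.9 kcal/mol at B3LYP/6-31G(d), 18.7 kcal/mol at B3LYP-D3(BJ)/def2-TZVP, 21.9 kcal/mol at PBE0-D3(BJ)/def2-SVP and 24.7 kcal/mol at ωB97M-V/def2-TZVP. The blind forecast of 29.0 kcal/mol for the barrier in electronic energy above the minimum at the reactant end of the path at ωB97M-V/def2-TZVP//B3LYP-D3(BJ)/def2-SVP in the gas phase lies 4.3 kcal/mol over the calculated value. The calculation also has a reaction energy of -33.3 kcal/mol in electronic energy between the minima at the two ends of the path at ωB97M-V/def2-TZVP//B3LYP-D3(BJ)/def2-SVP in the gas phase.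

How do the two drawn bonds look on the way across? Along the path the bonds change in one stage. For the forming bond the optimised structure has a C5-C1 distance of 2.31 Å at the transition state, and the path ends with a C5-C1 distance of 1.52 Å at the product end of the path. The blind forecast of 2.25 Å for C5-C1 at the transition state is 0.06 Å shorter than the calculated value and counts as a hit. The bond that breaks opens the path with an O2-C3 distance of 1.43 Å at the reactant end of the path and stands at an O2-C3 distance of 1.79 Å at the transition state. The forecast of 1.95 Å for O2-C3 is 0.16 Å longer than the calculated value.

The state of the bonds around the ring is a matter of bond orders, and the charges are IAO charges and the bond orders are of Wiberg's kind, in the IAO basis, at B3LYP-D3(BJ)/def2-SVP. The two drawn bonds stand at a C5-C1 bond order of 0.28 at the transition state and an O2-C3 bond order of 0.53. Around C8 the computed structure has a C8-O2 bond order of 1.39 and a C5-C8 bond order of 1.55. On the alkyne side it has a C3-C9 bond order of 1.33 and a C9-C1 bond order of 2.51. How far has the step come at this point? C5-C1 has made 28% of its change in bond order, and O2-C3 has made 43% of its change in bond order. The two forming and breaking bonds have made 35% of their change in bond order on average. The blind forecast that the transition state would be central does not hold: the transition state is early.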